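How high is the barrier for this gold step? We put the step on the board: `[Au+:1]<-1(<-[P:4](C(C)C)(C(C)C)C(C)C)<-[C:3](#[C:5]1C)c1cc(S(=O)(OC[C@H]2O[C@H](O)[C@H]([C@@H]2O)O)=O)ccc1[NH2:2]>>[Au:1](<-[P:4](C(C)C)(C(C)C)C(C)C)[C:3]1c2c([NH2+:2][C:5]=1C)ccc(c2)S(=O)(=O)OC[C@@H]1[C@@H](O)[C@@H]([C@@H](O)O1)O`. The origin of energies and structures is a neural network potential, OrbMol v2. In the starting complex Au1 bears triisopropylphosphine. Side-on to the same metal lies the alkyne C3-C5, with a methyl group on C5 and the benzene ring on C3. N2 sits as an amino group on the neighbouring ring carbon, and a sulfonate ester on that ring carries the sugar. What happens here is the closure of a five-membered ring by a neighbouring heteroatom on a gold-bound alkyne. In the drawing C5-N2 forms, and Au1-C5 breaks.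

The forecaster had the drawing, the kind of step, the method and a note on the starting form, but no number. The forecaster took the phosphine as a strong donor that left the cationic gold still pulling on the alkyne, with the metal slipping toward C3 and C5 turning electrophilic. The forecaster judged N2 a poor nucleophile, its lone pair tied into the ring and drained further by the sulfonate ester. The endo closure also had to bend the alkyne inside a forming ring, and the forecaster settled on a moderate barrier rather than a free closure. The isopropyl groups and the sugar hydroxyls sat far from the forming bond, and the forecaster gave them little weight. Gains came from the new carbon-nitrogen sigma bond and a strong gold-vinyl bond at C3, yet the charge ended up localised on an ammonium nitrogen with nothing around to stabilise it, and the forecaster looked for only moderate exothermicity. The saddle was pictured as moderately early, with the gold already slipped well away from C5.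

Now we take up the energies. OrbMol v2 approximates ωB97M-V/def2-TZVPD, and a small network taught at this level on like steps corrected its electronic energies. The complex is a singly charged cation, computed without a counterion. The zero is the starting form, in gas-phase electronic energy, save where noted. We find a 16.1 kcal/mol barrier in electronic energy. The barrier rests on one starting conformer. The forecast of 15.0 kcal/mol for the barrier in electronic energy came out 1.1 kcal/mol too low. We also write down a free energy barrier of 16.8 kcal/mol at 298 K and one atmosphere (low modes treated after Grimme). The correction enters the electronic energy only, and the thermal terms are the potential's own. The step ends 1.5 kcal/mol below its start in electronic energy. The forecast of -9.0 kcal/mol for end minus start in electronic energy ended up 7.5 kcal/mol too low. The free energy of the step at 298 K comes to 2.9 kcal/mol. Zero-point energy is left out of the electronic energies.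

We look at the bonds next. C5-N2 is 2.28 Å at the saddle point and 1.53 Å in the product form. On C5-N2 in the transition structure the forecaster said 2.00 Å, which is 0.28 Å too short. Au1-C5 runs from 2.30 Å in the reactant form to 2.83 Å in the transition state and to 3.12 Å in the product form. The guess for Au1-C5 in the transition state, 2.80 Å, came out 0.03 Å too short. Au1-C3 reads 2.11 Å at the saddle, against 2.29 Å in the reactant form and 2.07 Å in the product form, and C3-C5 comes to 1.26 Å at the saddle point, against 1.23 Å in the reactant form and 1.33 Å in the product form. The angle Au1-C3-C5 passes from 75° through 112° in the transition state to 131°, and the angle P4-Au1-C3 is 175° in the transition structure and 176° in the product form. Only this one step of the cycle was calculated.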